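Which of the two ester groups of `C[C:8](=[O:2])[O:11][CH2:4][CH2:6][O:12][C:3](=[O:7])C(F)(F)F` leaves as an acid, and how high is the barrier for each?

Let us begin with what the two choices share, and then see where they part. The molecule has a two-carbon chain. In the labels used here, C4 carries the oxygen of the acetate group and C6 carries the oxygen of the trifluoroacetate group. Each path takes a hydrogen from one carbon of the chain to the carbonyl oxygen of the ester on the other carbon, and that ester leaves as an acid. The chain keeps the remaining ester and ends with a carbon-carbon double bond. What differs between the paths is which ester goes.

Path 1 is drawn as `CC(=O)O[CH2:4][CH2:6][O:12][C:3](C(F)(F)F)=[O:7]>>CC(=O)O[CH:4]=[CH2:6].FC(F)(F)[C:3](=[O:12])[OH:7]`. Here the trifluoroacetate group departs. H4-O7 forms, H4-C4 breaks and C6-O12 breaks. C4-C6 rises to a double bond, O12-C3 rises to a double bond, and C3-O7 drops to a single bond. The products are `C=COC(C)=O` and `O=C(O)C(F)(F)F`.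

Path 2 is drawn as `C[C:8](=[O:2])[O:11][CH2:4][CH2:6]OC(=O)C(F)(F)F>>C[C:8]([OH:2])=[O:11].O=C(O[CH:6]=[CH2:4])C(F)(F)F`. Now the acetate group departs. H6-O2 forms, H6-C6 breaks and C4-O11 breaks. C6-C4 rises to a double bond, O11-C8 rises to a double bond, and C8-O2 drops to a single bond. The products here are `CC(=O)O` and `C=COC(=O)C(F)(F)F`.

On each path one bond forms and two break, and at the transition state the reacting atoms form a ring of six atoms. Three questions are open. What does each transition state look like? How high is each barrier? And how does the hydrogen travel on each path?

Take path 1 to its saddle point. The optimised structure there has 1.28 Å for H4-O7 and 1.34 Å for H4-C4 and 2.00 Å for C6-O12 at the transition state of path 1. Lengths alone are hard to compare between different kinds of bond, and a second measure helps: by bond order is meant the Wiberg bond order in the IAO basis, at B3LYP-D3(BJ)/def2-SVP. On that measure, H4-O7 has made 48% of its change in bond order at the transition state of path 1, and H4-C4 has made 53% of its change in bond order. For the carbon-oxygen bond on its way out, C6-O12 has made 60% of its change in bond order.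

Now do the same for path 2. Its saddle point shows 1.16 Å for H6-O2 and 1.48 Å for H6-C6 and 1.84 Å for C4-O11 at the transition state of path 2. For the hydrogen in transit, H6-O2 has made 59% of its change in bond order, and H6-C6 has made 62% of its change in bond order. The departing ester gives the third entry: C4-O11 has made 48% of its change in bond order.

With both structures in view, we can turn to the heights. First the convention: unless something else is named, an energy here is an electronic energy at ωB97M-V/def2-TZVP on geometries from B3LYP-D3(BJ)/def2-SVP in the gas phase, and a barrier is counted from the reactant at its lowest located minimum. For the two saddle points, the barrier in electronic energy above the reactant at its lowest located minimum at ωB97M-V/def2-TZVP//B3LYP-D3(BJ)/def2-SVP in the gas phase on path 2, 54.9 kcal/mol, and that on path 1, 55.7 kcal/mol, are about the same. Set side by side, the barrier in electronic energy above the reactant at its lowest located minimum at ωB97M-V/def2-TZVP//B3LYP-D3(BJ)/def2-SVP in the gas phase of path 1 and that of path 2 lie 0.8 kcal/mol apart, which counts as about the same. That brings us to your question of which ester leaves, and here the answer is plain: path 2 and path 1 lie too close to name a winner.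

Next, where does each saddle point stand between its reactant and its products? The transition state is central in both paths.

And the hydrogen: does its departure from carbon run ahead of its arrival at oxygen? For the trifluoroacetate departure, H4-C4 and H4-O7 are about equally far along at the transition state of path 1. For the acetate departure, at the transition state of path 2, H6-C6 and H6-O2 are about equally far along.

What about the far side of each path, the two pairs of separated products? The reaction energy in electronic energy between the separate, relaxed molecules of the two sides at ωB97M-V/def2-TZVP//B3LYP-D3(BJ)/def2-SVP in the gas phase on path 2, 18.9 kcal/mol, and that on path 1, 19.1 kcal/mol, are about the same.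

One question remains: how do the two barriers look from the method that supplied the geometries? The barrier in electronic energy above the reactant at its lowest located minimum at B3LYP-D3(BJ)/def2-SVP in the gas phase on path 2, 51.3 kcal/mol, and that on path 1, 51.9 kcal/mol, are about the same.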